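How high is the barrier for this step? Here it is, a cobalt carbonyl hydride with an alkene held side-on: `[CoH:1]<-1(<-[C-]#[O+])(<-[C-]#[O+])(<-[CH:3](Cn2c(n(c3c2cccn3)-c2ccc3c(c2)COCO3)=O)=[CH2:5]1)<-[C-:4]#[O+]>>[Co:1](<-[C-]#[O+])(<-[C-:4]#[O+])(<-[C-]#[O+])[CH2:5][CH2:3]Cn1c2c(nccc2)n(c1=O)-c1ccc2OCOCc2c1`. Reading the start, Co1 carries H1, the alkene C3-C5 and its carbonyl ligands, one of them labelled C4. In the starting complex Co1 bears three carbon monoxide ligands. C5 is the terminal methylene of the alkene, and C3 carries a methylene leading to a fused imidazopyridinone, which bears a benzodioxinyl group. That ring system stays unchanged across the drawing. The drawing shows an insertion of an alkene into a cobalt-hydrogen bond that gives the linear alkyl. C3-H1 forms while Co1-H1 and Co1-C3 turn into an agostic contact. C5 ends singly bonded to Co1, and C3-C5 ends as a single bond in the alkyl chain. The neural network potential OrbMol v2 provided geometries and energies; OrbMol v2 imitates ωB97M-V/def2-TZVPD, and a small network trained at this level on like steps corrected geometries and energies alike.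

The drawing leaves some things open. How does the alkene sit against the hydride? The alkene starts lined up with the bond from Co1 to H1. Where does the labelled carbonyl go? At the start C4 stands opposite H1 on Co1, and at the end it stands beside H1. How many ligand arrangements went in? One arrangement of the ligands was computed. Which spin state applies? All three points were computed with paired spins, as a singlet. What about the rest of the molecule? No other reactive group of the molecule was examined. The end drawing has Co1 bonded to C5 and the carbonyls, with the former H1 on C3. Does the metal keep any hold on H1 and C3? The drawing omits it, but at the end H1 and C3 are still held by Co1, an agostic contact.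

Now the shape, starting with the metal's bonds to the moving hydrogen and to the carbon receiving it. At the top Co1-H1 reads 1.49 Å; it is 1.48 Å at the outset and 1.75 Å at the finish, and Co1-C3 is 2.21 Å at the outset, 2.13 Å at the top and 2.22 Å at the finish. The new bond comes next. At the top C3-H1 is 1.64 Å, at the finish 1.17 Å. Then the alkene itself and the labelled carbonyl. C3-C5 is 1.36 Å at the outset, 1.40 Å at the top and 1.50 Å at the finish, and Co1-C4 is 1.80 Å at the outset, 1.78 Å at the top and 1.78 Å at the finish. Angles around the metal fill in the picture. The angle C5-Co1-H1 measures 89° at the top, and the angle Co1-H1-C3 is 85° at the top. Last, the carbon that stays on the metal. Co1-C5 is 2.08 Å at the top and 1.96 Å at the finish.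

Back to the opening question. Gas-phase electronic energy is meant, measured from the starting form. The climb reaches a saddle point 1.8 kcal/mol above the start. The path was followed from one initial conformer. The step ends 7.5 kcal/mol below its start. In one direction, forward or back, the barrier lies near the error of the method. The electronic energies include no zero-point energy, while a hydrogen moves in this step. The drawing fixed which carbon ends on cobalt, and the calculation did not choose it.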